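Question: for the fragmentation `C[CH:4](C)[C@:2](C)(O)[CH:6]=O>>C[C:4](C)=[C:2](C)O.O=[CH2:6]`, follow the changing bonds along the computed path, locate the transition state, and give the barrier.

The bonds change within a ring of four atoms: C2, C4, H4 and C6. In the reactant `C[CH:4](C)[C@:2](C)(O)[CH:6]=O` three sides of this ring are already bonds. C4 carries H4 and two methyl groups. C4 is joined to C2, which bears a methyl group and the hydroxyl group. C2 is joined to the aldehyde carbon C6. The fourth side, between C6 and H4, is open. To arrive at the enol `C[C:4](C)=[C:2](C)O` and formaldehyde `[CH2:6]=O`, the hydrogen must cross the ring: C4-H4 breaks, C6-H4 forms, and C2-C6 breaks, which sets the aldehyde carbon free with its new hydrogen. C2-C4 rises to a double bond, as the drawn enol shows.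

The structures leave three things open. Does the carbon-carbon bond give way while the hydrogen is in flight, or at another time? Where on the path does the energy reach its top? How high is that top?

Two conventions are needed for the answers. For the bonds, by bond order is meant the Wiberg bond order in the IAO basis, by charge the IAO charge. For the energies, unless something else is named, an energy here is an electronic energy at B3LYP-D3(BJ)/def2-SVP in the gas phase, and a barrier is counted from the minimum at the reactant end of the path.

The place to look on the way up is the hydrogen between its two carbons, with the bond from C2 to the aldehyde carbon beside it for contrast. There the calculation finds the following: 26% into the stretch of the path in which the bonds change, the electronic energy at B3LYP-D3(BJ)/def2-SVP in the gas phase stands at 45.9 kcal/mol above the minimum at the reactant end of the path; C6-H4 is 1.47 Å long (bond order 0.25), C4-H4 is 1.25 Å long (0.65), C2-C6 is 1.58 Å long (0.87).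

Where does the top of the path lie? In the computed path the transition state lies at 43% of the stretch of the path in which the bonds change. By the measure of the bonds themselves, judged by how far the bond changes have come, the transition state is central.

Beyond the top, the thing to watch is the link that still holds the two fragments to one another, and what remains between H4 and the carbon it came from. On this side of the path, 76% into the stretch of the path in which the bonds change, the electronic energy at B3LYP-D3(BJ)/def2-SVP in the gas phase stands at 42.5 kcal/mol above the minimum at the reactant end of the path; C6-H4 is 1.12 Å long (bond order 0.89), C4-H4 is 2.16 Å long (0.01), C2-C6 is 1.97 Å long (0.32).

Do the bonds change as one or in sequence? As for the hydrogen's old bond and the carbon-carbon bond, along the path C4-H4 changes before C2-C6. For the hydrogen's new bond the same question has its own reply: along the path C2-C6 lags behind C6-H4. The midpoints locate this on the path. C4-H4 is half changed at 33% of the stretch of the path in which the bonds change, and C2-C6 is half changed at 61% of that stretch. As to whether a resting point separates these events, the path has a single stage.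

The height of the top remains. The path itself has a barrier in electronic energy above the minimum at the reactant end of the path at B3LYP-D3(BJ)/def2-SVP in the gas phase that comes to 60.9 kcal/mol. A single-point energy on the same geometries yields a barrier in electronic energy above the minimum at the reactant end of the path at ωB97M-V/def2-TZVP//B3LYP-D3(BJ)/def2-SVP in the gas phase that comes to 64.2 kcal/mol.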